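Question: for the single step `[H]/[N:1]=[C:7](\O)C[C:3](=O)[NH2:4]>>O=[C:3]1C[C:7](O)([NH2:4])[NH:1]1`, how high is the barrier, how long are C3-N1 and C3-N4 at the transition state, and where on the path does that transition state lie?

The forecaster could see the two drawn structures, the list of bonds that change, and the level and medium that were asked for; it could see no energy, no length and no bond order. The structures say this much. In the reactant `[H]/[N:1]=[C:7](\O)C[C:3](=O)[NH2:4]` a methylene group joins the iminol carbon C7, which bears a hydroxyl group and a double bond to N1, to the amide carbon C3, which bears the amino nitrogen N4. In the product `O=[C:3]1C[C:7](O)([NH2:4])[NH:1]1` there is a ring of four atoms made of N1, C3, the methylene carbon and C7. To get there, C3-N1 forms, C7-N4 forms, C3-N4 breaks, and C7-N1 drops to a single bond. The amino group moves from one carbon to the other while the ring closes.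

The forecaster reasoned that all three bonds would change in one motion, with N4 passing between two carbons that only one methylene group separates. It thought that the tether would keep the lone pair of N1 from a good line of approach to C3, and that N4 would have to bridge C3 and C7 at an awkward angle. In the forecaster's view no electronic help and no proton relay would ease the transfer. From this a very high barrier was expected. The forecaster argued further that the product should lie clearly above the reactant, because the conjugated iminol group would be given up for a small ring and a saturated carbon. It concluded that the transition state should therefore look like the product, that C3-N1 should already be fairly short there, and that C3-N4 should be stretched well past its normal length.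

Now the calculation, beginning with geometry. The reacting atoms form a ring of four atoms at the saddle point. The ring-closing contact appears in the optimised structure as C3-N1 measuring 2.19 Å at the transition state, against C3-N1 measuring 1.38 Å at the product end of the path. The blind forecast of 1.62 Å for C3-N1 at the transition state was 0.57 Å too short. The bond that has to let go starts as C3-N4 measuring 1.36 Å at the reactant end of the path, and the saddle point has C3-N4 measuring 1.78 Å at the transition state. On this length, the forecast of 1.92 Å for C3-N4 was 0.14 Å too long, which counts as a hit. The migrating nitrogen is meanwhile taken up by the other carbon, with C7-N4 measuring 1.57 Å.

For the energies a convention is needed: energies are given in electronic energy at ωB97M-V/def2-TZVP//B3LYP-D3(BJ)/def2-SVP in the gas phase, unless something else is named, and a barrier is counted from the minimum at the reactant end of the path. The climb comes out as a 79.0 kcal/mol barrier in electronic energy above the minimum at the reactant end of the path at ωB97M-V/def2-TZVP//B3LYP-D3(BJ)/def2-SVP in the gas phase. Concerning that height, the blind forecast of 58.0 kcal/mol for the barrier in electronic energy above the minimum at the reactant end of the path at ωB97M-V/def2-TZVP//B3LYP-D3(BJ)/def2-SVP in the gas phase was 21.0 kcal/mol too low. The two ends of the path are separated by a 12.2 kcal/mol reaction energy in electronic energy between the minima at the two ends of the path at ωB97M-V/def2-TZVP//B3LYP-D3(BJ)/def2-SVP in the gas phase.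

There remains the position of the saddle point, which is read from bond orders; the bond orders are of Wiberg's kind, in the IAO basis and the charges are IAO charges, at B3LYP-D3(BJ)/def2-SVP. C7-N4 has covered 74% of the way to its product bond order at the transition state, and C3-N4 has covered 55% of the way to its product bond order. For the ring bond, C3-N1 has covered 26% of the way to its product bond order. On average the three forming and breaking bonds stand at 52% of their change in bond order. As to where this places the transition state, the blind forecast that the transition state would be late does not hold: the saddle point is central.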